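How much does the barrier of this step depend on the level of theory, and what should I allow for on a next step of the same class?

Good question, and we begin with the groups that sit on the reacting atoms as drawn. Here is the reaction: `O=[N+]([O-])c1ccc([C:1]#[N+:4][O-:3])cc1.COC(=O)[C:2]#[C:7]C(F)(F)F>>COC(=O)[c:2]1[o:3][n:4][c:1](-c2ccc([N+](=O)[O-])cc2)[c:7]1C(F)(F)F`. As drawn, from left to right, this step is a 1,3-dipolar cycloaddition of a nitrile oxide to an alkyne.

Take the nitrile oxide, `O=[N+]([O-])c1ccc([C:1]#[N+:4][O-:3])cc1`. Its three reacting atoms run C1, N4, O3. C1 is joined to N4 by a triple bond, N4 carries the formal positive charge, and O3, bonded to N4 alone, carries the formal negative charge. Besides N4, C1 has one neighbour, a benzene ring, and a nitro group stands on that ring para to C1.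

The alkyne, `COC(=O)[C:2]#[C:7]C(F)(F)F`, has different groups at its two ends. Its triple bond joins C2 and C7. C2 bears a methyl ester group, attached through the carbonyl carbon, and C7 bears the trifluoromethyl group. None of C1, C2 and C7 carries a hydrogen.

Now line up the two molecules. Two bonds form: C1-C7 joins the nitrile oxide carbon to the alkyne carbon with the trifluoromethyl group, and O3-C2 joins the oxygen to the alkyne carbon with the ester group. At the saddle point the reacting atoms form a ring of five atoms: C1, N4, O3, C2 and C7.

What is new in the product, `COC(=O)[c:2]1[o:3][n:4][c:1](-c2ccc([N+](=O)[O-])cc2)[c:7]1C(F)(F)F`, is a five-membered isoxazole ring, closed by those two bonds, in which C1 bears the nitrophenyl group, C2 the ester group and C7 the trifluoromethyl group.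

Both barriers are electronic energies in the gas phase, counted from the separated molecules, on geometries from B3LYP-D3(BJ)/def2-SVP. -3.8 kcal/mol: by so much this step's barrier moves from M06-2X/def2-TZVP, 13.6 kcal/mol, to ωB97M-V/def2-TZVP, 9.8 kcal/mol. Among the 107 steps of its class computed alike the median move is -2.9 kcal/mol; between -3.8 kcal/mol and -1.5 kcal/mol lie eight of ten: this step lies at the lower edge of that span. Add the class's median to a barrier at M06-2X/def2-TZVP: in eight of ten or more of these steps the sum lay within 1.4 kcal/mol of the barrier at ωB97M-V/def2-TZVP; on a next step of the class allow for as much. On this step itself 13.6 kcal/mol with the median added gives 10.7 kcal/mol, 0.9 kcal/mol from the 9.8 kcal/mol at ωB97M-V/def2-TZVP: within that allowance.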